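Start with what sits on the reacting atoms in `O=[C:2]=[C:8](F)F.C[C:4]#[C:1]Cc1ccccc1>>C[C:4]1=[C:1](Cc2ccccc2)[C:2](=O)[C:8]1(F)F`. Partner A is `O=[C:2]=[C:8](F)F`, which bears C2 and C8, and partner B is `C[C:4]#[C:1]Cc1ccccc1`, which bears C1 and C4. On partner A, C2 carries the oxygen and C8 carries two fluorine atoms. On partner B, C4 carries a methyl group and C1 carries a methylene group with a phenyl ring on it. As drawn, from left to right, this step is a [2+2] cycloaddition of a ketene with an alkyne to a cyclobutenone.

What has to happen? Two bonds form, C8-C4 and C2-C1. C8-C2 drops to a single bond, and C1-C4, drawn triple in partner B, is drawn double in the product. The product holds a four-membered ring of carbon atoms. So you have two new bonds to watch, and three questions to keep in mind. Do the two new bonds grow at one pace? Which partner gives electrons? And how high is the climb?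

Take the geometry of the saddle point. The optimised structure has C8-C4 at 2.77 Å and C2-C1 at 1.94 Å at the transition state. Now compare the finished ring, which has C8-C4 at 1.52 Å at the product end of the path and C2-C1 at 1.49 Å.

Which new bond has come further? To answer that, you need a measure of bonding: the bond orders are of Wiberg's kind, in the IAO basis and the charges are IAO charges, at B3LYP-D3(BJ)/def2-SVP. The calculation finds a C2-C1 bond order of 0.35 at the transition state and a C8-C4 bond order of 0.07. C2-C1 has made 34% of its change in bond order, while C8-C4 has made 7% of its change in bond order. And the old bonds? They stand at a C8-C2 bond order of 1.51 and a C1-C4 bond order of 2.39. As for the sequence, along the path C8-C4 lags behind C2-C1. You can put this in one figure, a synchronicity of 0.34 at the transition state.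

What does the path look like overall? The path runs in two stages through a single transition state, with no minimum between them. And where on it does the saddle point lie? The saddle point is early, and the two forming bonds have made 20% of their change in bond order on average at the transition state.

Now the electrons. Which pair of frontier orbitals lies closer? The gap from the HOMO of partner A to the LUMO of partner B at B3LYP-D3(BJ)/def2-SVP, 6.3 eV, is larger than the gap from the HOMO of partner B to the LUMO of partner A at B3LYP-D3(BJ)/def2-SVP, 3.8 eV. Follow the charge itself: partner B has given up 0.27 e of charge at the transition state, and partner A has taken up 0.27 e of charge at the transition state. On partner B, C4 goes from -0.06 e on C4 at the reactant end of the path to 0.05 e on C4 at the transition state. On partner A, C2 goes from 0.34 e on C2 at the reactant end of the path to 0.26 e on C2 at the transition state.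

So how high is the climb? One convention first: unless something else is named, an energy here is a free energy (harmonic, 1 atm) at ωB97M-V/def2-TZVP on geometries from B3LYP-D3(BJ)/def2-SVP in the gas phase and a barrier is counted from the separated molecules. Getting to the saddle point costs a 16.9 kcal/mol barrier above the separated molecules, in free energy (harmonic, 1 atm) at ωB97M-V/def2-TZVP//B3LYP-D3(BJ)/def2-SVP in the gas phase. And where does the step end? You arrive at the ring with a reaction energy of -57.1 kcal/mol between the separate, relaxed molecules of the two sides, in free energy (harmonic, 1 atm) at ωB97M-V/def2-TZVP//B3LYP-D3(BJ)/def2-SVP in the gas phase.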